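Start with the bonds, and read them off the drawing: `COc1cc(OC)c(CCC(=O)c2ccc(OC)c(OC[CH:9]=[CH2:4])[c:8]2)c(OC)c1>>COc1cc(OC)c(CCC(=O)c2ccc(OC)c3[c:8]2[CH2:4][CH:9]CO3)c(OC)c1`. You have one bond to make, C4-C8, and none to break. C4-C9 turns into a single bond. This is a six-membered ring closure by an aryl radical on an allyl group.

What is attached to these atoms? C8 is a ring carbon with a free valence, and it stands between the ring carbon bearing the ketone and the ring carbon bearing the allyl oxygen. C4 is the terminal methylene carbon of the allyl group. C9 is its inner neighbour, joined to the methylene carbon on the oxygen. On the right of the drawing, C9 carries the radical, and the new ring runs through C8, C4, C9, that oxygen-bound methylene carbon, the oxygen and the ring carbon bearing it.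

Three questions are open. How far apart are C4 and C8 in the transition state? How long is C4-C9 there? And what is the barrier?

Take the forming bond. The transition state shows a C4-C8 length of 2.30 Å in the transition structure. The product shows C4-C8 of length 1.51 Å at the path's end. What about C4-C9? You find a C4-C9 separation of 1.32 Å at the start of the path, a C4-C9 distance of 1.35 Å at the saddle and a C4-C9 distance of 1.49 Å at the path's end.

Now turn to the height, where one convention comes in: the scale is gas-phase free energy (Grimme's treatment of low modes, 1 atm and 298 K), from the starting minimum. The origin of both geometries and energies is a neural network potential named OrbMol v2. The step faces a barrier that comes to 7.4 kcal/mol. Where does the step finish? It closes with a -32.4 kcal/mol reaction energy from start to end of the path. The barrier comes from one starting conformer. The potential imitates ωB97M-V in def2-TZVPD.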